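The question: which bonds change in the step `N[CH2:7][CH2:5][OH:9].C[C:1](C)=[NH:8]>>[O:9]=[CH2:5].C[C:1](C)([NH2:8])[CH2:7]N`, and what barrier does the calculation give it?

The answer starts at the reacting atoms as drawn. In the amino alcohol `N[CH2:7][CH2:5][OH:9]`, ethanolamine, C5 and C7 are two methylene carbons joined to each other. C5 bears the hydroxyl oxygen O9, and O9 bears the hydrogen H9. C7 bears the amino group, whose nitrogen carries no label and stands outside the bonds that change. The partner `C[C:1](C)=[NH:8]` is the imine of acetone: C1 carries two methyl groups and a double bond to N8, and N8 carries one hydrogen. The steps of its class are taken from two public data sets and computed anew: those in which the same pattern of bonds between the same elements forms, breaks and changes in order.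

Two bonds break in this step. C5-C7 breaks, which parts the two methylene carbons of the amino alcohol. O9-H9 breaks, which takes the hydroxyl hydrogen off O9. Two bonds form. C7-C1 forms, so the carbon that bears the amino group passes to the imine carbon. N8-H9 forms, so the hydrogen from O9 arrives on the imine nitrogen. C5-O9 rises to a double bond, and C1-N8 drops to a single bond. At the saddle point the reacting atoms form a ring of six atoms: C7, C1, N8, H9, O9 and C5.

The products are formaldehyde `[CH2:5]=[O:9]`, new as a carbonyl compound of C5 and O9, and the diamine `C[C:1](C)([NH2:8])[CH2:7]N`. In the diamine, C1 now has four neighbours and no hydrogen, and N8 now bears two hydrogens.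

Gas phase, electronic energies, barriers from the separated molecules; the geometries come from B3LYP-D3(BJ)/def2-SVP. Between B3LYP/def2-SVP and B3LYP-D3(BJ)/def2-SVP this step's barrier moves by -8.1 kcal/mol: from 65.1 kcal/mol to 57.0 kcal/mol. Among the 130 steps of its class computed alike the median move is -6.7 kcal/mol; between -8.1 kcal/mol and -5.5 kcal/mol lie eight of ten: this step lies at the lower edge of that span. In eight of ten or more of these steps the class's median, added to the barrier at B3LYP/def2-SVP, gave the barrier at B3LYP-D3(BJ)/def2-SVP to within 1.4 kcal/mol: on a next step of the class computed alike allow for that much. For this step the sum is 58.4 kcal/mol and the barrier at B3LYP-D3(BJ)/def2-SVP 57.0 kcal/mol: 1.4 kcal/mol apart, within the allowance; with nothing added the two barriers lie 8.1 kcal/mol apart; this step is one of the 130 steps counted.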